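A: Look at the groups on the reacting atoms in `C/[CH:7]=[CH:9]\[CH2:6][O:4]/[CH:5]=[CH:2]/C#N>>C[C@@H:7]([CH:9]=[CH2:6])[C@@H:2](C#N)[CH:5]=[O:4]`. The cyano group sits on C2, and the methyl group sits on C7.

B: What stands next to them?

A: C2 is doubly bonded to C5, and C5 carries the ether oxygen O4. Beyond O4 comes the methylene carbon C6, then C9, which is doubly bonded to C7.

B: C2, C5, O4, C6, C9 and C7 form an open chain in the reactant, with C2 and C7 at its ends. What has to happen to those ends?

A: A new bond joins them: C2-C7 forms. O4-C6 breaks in the same step.

B: And the two double bonds?

A: Each moves one position along the chain. C5-O4 rises to a double bond and C2-C5 drops to a single bond. C6-C9 rises to a double bond and C9-C7 drops to a single bond.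

B: Where does each atom end up in the product?

A: O4 is the aldehyde oxygen on C5, and C6 is the methylene end of a vinyl group. C2 bears the cyano and aldehyde groups, and C7 bears the methyl and vinyl groups. Both C2 and C7 are stereocentres.

B: Of the six bonds that change, one forms, one breaks and four change order. How high is the barrier for that change?

A: Each number in a solvent rests on single points at the gas-phase geometries, in electronic energy at B3LYP-D3(BJ)/def2-SVP, and is set against the gas phase; the barrier is counted from the minimum at the reactant end of the path; up to 0.5 kcal/mol counts as about the same. At the saddle point C2, C5, O4, C6, C9 and C7 form a ring of six atoms in a boat shape. The calculation gives a barrier of 30.7 kcal/mol in the gas phase.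

B: That saddle point carries the cyano group on C2 and the methyl group on C7.

A: In the conductor-like model acetonitrile lowers the barrier by 1.6 kcal/mol and toluene lowers it by 0.8 kcal/mol.

B: In SMD acetonitrile lowers the barrier by 1.1 kcal/mol and toluene lowers it by 0.4 kcal/mol: the second counts as about the same as in the gas phase.

A: Which of the two continuum models is used, the conductor-like one or SMD, moves the barrier by no more than 0.5 kcal/mol for either solvent.

B: Charges are IAO charges.

A: The labelled atoms are C2, C5, O4, C6, C9 and C7, the open chain as drawn, where C2-C7 forms, O4-C6 breaks, C5-O4 and C6-C9 rise to double bonds, and C2-C5 and C9-C7 drop to single bonds.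

B: Signs aside, the labelled atoms bear 0.13 e more charge at the transition state than at the reactant end of the path.

A: Of every 100 steps computed alike whose labelled atoms bear over 0.10 e more charge, signs aside, at the transition state, acetonitrile in the conductor-like model lowers the barrier in 71, leaves it about the same in 20 and raises it in 9: this step is one of the 71 with the lower barrier; in SMD acetonitrile lowers this step's barrier.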